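A: Every bond stays in place on both sides of the step, and a single drawing serves both ends: `O=[N+]([O-])c1cc[c:7]([CH2:1][N:4]([C:2](=[O:3])[c:8]2c3ccccc3cc[cH:5]2)[CH2:6]c2ccc(Cl)cc2)s1`
B: The source of the geometries and energies is a neural network potential named OrbMol v2.
A: Then let us read the drawing before we look at any geometry. The step is a rotation about the carbon-nitrogen bond in a tertiary amide.
B: What sits on that bond?
A: C2 carries O3 and, through C8, a naphthalene joined at the ring carbon beside the fusion, with C5 as its ring neighbour. N4 carries C1 and C6, both methylene groups.
B: And where do those arms lead?
A: C1 leads through C7 to a thiophene, whose other carbon beside sulfur bears a nitro group. C6 leads to a benzene ring with chlorine opposite the attachment. Each arm ends in an aromatic ring, and the naphthalene sits on the carbonyl carbon across the bond from both.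
B: The drawing leaves several things open. Which arm faces O3 at each end? How far does the turn go? Does the nitrogen stay in its plane on the way? Does the carbonyl respond? Do the neighbouring bonds keep still? And what does the crossing cost?
A: Begin with the ends. The side of O3 is held by C6 in the first minimum and by C1 in the second minimum. The torsion angle O3-C2-N4-C6 is about 5° in the first minimum, 69° in the transition state and about 160° in the second minimum. In the first minimum the torsion O3-C2-N4-C1 is about 175°, at the saddle point -76°, in the second minimum about -5°.
B: And what happens to the arms at the top of the path?
A: At the saddle point C6 and C1 straddle the carbonyl plane and lean toward O3. C2-N4 comes to 1.44 Å in the transition structure, against 1.37 Å in the first minimum and 1.37 Å in the second minimum. At the saddle point C2-O3 reads 1.21 Å; it is 1.22 Å in the first minimum and 1.22 Å in the second minimum. At the transition state the sum of the three bond angles at N4 comes to about 350°; it is 360° in the first minimum and 358° in the second minimum.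
B: What about the bonds next door, the one to the naphthalene and the one to the thiophene arm?
A: C2-C8 turns as well on the way. The departure from flat about C2-C8 passes from about 85° through about 10° in the transition state to about 65°. N4-C1 turns as well on the way. The dihedral angle C2-N4-C1-C7 runs from about 130° through 87° at the saddle point to about 90°.
B: Now give me the energies.
A: The scale is gas-phase electronic energy, from the starting minimum. The path passes over a saddle point 19.9 kcal/mol above the start. The barrier belongs to one starting conformer.
B: Where does the far end sit?
A: The end lies at 0.4 kcal/mol against the start, which counts as level.
B: OrbMol v2 imitates ωB97M-V with def2-TZVPD.
A: Does the bond have another way round?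
B: Just one of the two ways over the top was followed.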